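Let us put the step on the board and read the groups off it: `C/[N+:4]([O-:6])=[CH:1]/c1ccc(Cl)cc1.C[C:3]#[C:5]C(F)F>>C[N:4]1[O:6][C:5](C(F)F)=[C:3](C)[C@H:1]1c1ccc(Cl)cc1`. On the left, C1 carries a hydrogen and a chlorophenyl ring, and its neighbour N4 carries a methyl group and O6. On the alkyne, C3 carries a methyl group and C5 carries a difluoromethyl group. Two bonds form, C1-C3 and O6-C5, while C1-N4 drops to a single bond and C3-C5 drops from a triple to a double bond. The product has a five-membered ring made of N4, O6, C5, C3 and C1.

The step drawn here, read from left to right, is a 1,3-dipolar cycloaddition of a nitrone to an alkyne.

At the saddle point, the reacting atoms form a ring of five atoms. We take that saddle point and the minima on both sides as optimised at B3LYP-D3(BJ)/def2-SVP, and every other level on our board is a single point on those geometries. So we have two questions to put. How high is the barrier, and how far does its number differ from level to level? And what becomes of the reaction energy along the way?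

What follows is electronic energy at B3LYP-D3(BJ)/def2-SVP in the gas phase, with each barrier counted from the complex of the two partners, wherever nothing else is named.

We start with the level of the geometry, where the calculation finds a 22.5 kcal/mol barrier at B3LYP-D3(BJ)/def2-SVP in the gas phase, in electronic energy, above the complex of the two partners. For the two ends of the path we write down a reaction energy of -30.6 kcal/mol at B3LYP-D3(BJ)/def2-SVP in the gas phase, in electronic energy, between the minima at the two ends of the path.

Now we take the functional of that level and drop its dispersion term. On the board this is a 23.6 kcal/mol barrier at B3LYP/def2-SVP//B3LYP-D3(BJ)/def2-SVP in the gas phase, in electronic energy, above the complex of the two partners. Beside it goes a reaction energy of -30.4 kcal/mol at B3LYP/def2-SVP//B3LYP-D3(BJ)/def2-SVP in the gas phase, in electronic energy, between the minima at the two ends of the path. What does the dispersion term do to the barrier? At B3LYP-D3(BJ)/def2-SVP, in electronic energy, the D3(BJ) dispersion term lowers the barrier, counted from the complex of the two partners, by 1.1 kcal/mol.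

Next come the basis sets, one after another. We write up a 22.3 kcal/mol barrier at B3LYP/6-31G(d)//B3LYP-D3(BJ)/def2-SVP in the gas phase, in electronic energy, above the complex of the two partners. Its companion is a reaction energy of -32.7 kcal/mol at B3LYP/6-31G(d)//B3LYP-D3(BJ)/def2-SVP in the gas phase, in electronic energy, between the minima at the two ends of the path. How does that barrier stand against our reference? With B3LYP-D3(BJ)/def2-SVP as the reference, B3LYP/6-31G(d)//B3LYP-D3(BJ)/def2-SVP moves the barrier, counted from the complex of the two partners, by no more than 0.2 kcal/mol, in electronic energy in the gas phase: the two values count as about the same.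

We keep the dispersion term for the next entry, which is a 23.7 kcal/mol barrier at B3LYP-D3(BJ)/def2-TZVP//B3LYP-D3(BJ)/def2-SVP in the gas phase, in electronic energy, above the complex of the two partners. Next to it we note a reaction energy of -26.9 kcal/mol at B3LYP-D3(BJ)/def2-TZVP//B3LYP-D3(BJ)/def2-SVP in the gas phase, in electronic energy, between the minima at the two ends of the path. And the shift for this entry? With B3LYP-D3(BJ)/def2-SVP as the reference, B3LYP-D3(BJ)/def2-TZVP//B3LYP-D3(BJ)/def2-SVP gives a barrier, counted from the complex of the two partners, that is 1.2 kcal/mol higher, in electronic energy in the gas phase.

One functional remains on our list, and for it the calculation yields a 23.5 kcal/mol barrier at ωB97X-D/def2-SVP//B3LYP-D3(BJ)/def2-SVP in the gas phase, in electronic energy, above the complex of the two partners. The last line on the board is a reaction energy of -38.4 kcal/mol at ωB97X-D/def2-SVP//B3LYP-D3(BJ)/def2-SVP in the gas phase, in electronic energy, between the minima at the two ends of the path.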